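Which bonds must be made and broken in `N[C@H:1]([NH:4]O)[CH2:5][OH:7]>>N[C@@H:1]([OH:7])[CH2:5][NH:4]O`, and where does the barrier of this step stand among steps of its kind? Sorted by what happens to the bonds, this step stands with steps that start from one molecule, from two public data sets, recomputed alike, in which likewise a carbon-nitrogen bond forms, a carbon-oxygen bond forms, a carbon-nitrogen bond breaks and a carbon-oxygen bond breaks. Of a structure only the changing bonds, and which of them have an atom in common, decide on membership; 10 non-hydrogen atoms is the largest member's size.

C5-N4 and C1-O7 form, while C5-O7 and C1-N4 break. Each of these four bonds joins one of the carbons C1 and C5 to one of the atoms N4 and O7. The reactant is a neutral open chain of two carbons with six non-hydrogen atoms. C1 is a stereocentre and bears one hydrogen, an amino group and a hydroxyamino group attached through N4, which itself carries one hydrogen and a hydroxyl oxygen. C5 is a methylene carbon and bears the hydroxyl group whose oxygen is O7. C1 thus starts with two nitrogen atoms attached, and C5 with one oxygen atom. At the saddle point, C1, N4, C5 and O7 form a ring of four atoms. New in the product are the hydroxyl group on C1, which now bears O7 beside its amino group, and the hydroxyamino group on the methylene carbon C5, which now bears N4.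

On geometries from B3LYP-D3(BJ)/def2-SVP throughout: electronic energies in the gas phase, with barriers from the minimum at the reactant end of the path. This step's barrier reads 91.1 kcal/mol at M06-2X/def2-TZVP and 87.9 kcal/mol at ωB97M-V/def2-TZVP, a move by -3.2 kcal/mol. Of its class 107 steps are computed alike: for them that move has a median of -2.1 kcal/mol, and eight of ten lie between -3.6 kcal/mol and -0.8 kcal/mol: this step lies inside that span. An estimate for a next step of the class computed alike: its barrier at M06-2X/def2-TZVP and the class's median on top, 1.5 kcal/mol either way, for the barrier at ωB97M-V/def2-TZVP; eight of ten or more of the counted steps bear that out. This step's own barriers, 91.1 kcal/mol at M06-2X/def2-TZVP and 87.9 kcal/mol at ωB97M-V/def2-TZVP, differ by 3.2 kcal/mol; adding the median gives 89.0 kcal/mol and leaves 1.1 kcal/mol: within the allowance. This step is itself among the 107 steps counted.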